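Straight off the drawing of `C[C:2](C[CH:6]=O)=[C:7](N)N>>C[C@@:2]1([CH:7](N)N)C[C:6]1=O`: C7 carries two amino groups and is double-bonded to C2, C2 carries a methyl group and a methylene carbon, and that methylene carbon links C2 to C6, an aldehyde carbon holding its oxygen and H6. Sorted by what happens to the bonds, this step stands with steps that start from one molecule, from a public data set, recomputed at one level, in which likewise a carbon-carbon bond forms, a carbon-hydrogen bond forms, a carbon-hydrogen bond breaks and a carbon-carbon double bond becomes a single bond. The sorting looks at the changing bonds and at which of them share an atom, at nothing beyond in the molecule; the members hold up to 9 non-hydrogen atoms.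

The reactant `C[C:2](C[CH:6]=O)=[C:7](N)N` is one open-chain molecule: an alkene with both amino groups on one of its carbons, and an aldehyde group one methylene away from the other alkene carbon. H6 sits on C6 in the reactant and on C7 in the product. The C6-H6 bond breaks and the C7-H6 bond forms. At the other pair of atoms, a new C2-C6 bond forms, and C7-C2 drops to a single bond. What is new in the product `C[C@@:2]1([CH:7](N)N)C[C:6]1=O` is a three-membered ring of C2, the methylene carbon and C6, with C6 now a ring ketone carbon. C2 now bears four carbons: the methyl carbon, the methylene carbon, C6 and C7, and the drawing gives one configuration at this centre. C7 now bears C2, both amino groups and the former H6.

The two barriers told here count from the minimum at the reactant end of the path; in this class one molecule passes through the saddle point; all at B3LYP-D3(BJ)/def2-SVP in the gas phase, the geometries and harmonic frequencies too. At absolute zero the vibrations still hold energy, the zero-point energy; its change up to the saddle point corrects the electronic barrier. This step's barrier goes from 65.2 kcal/mol in electronic energy to 62.3 kcal/mol with zero-point energy: by -2.9 kcal/mol. In the 53 steps counted for this class the median correction is -3.5 kcal/mol, four in five from -4.1 kcal/mol to -2.7 kcal/mol; this step's correction lies inside that range. Taking 3.5 kcal/mol off the electronic barrier of each of these steps gave the one with zero-point energy to within 0.8 kcal/mol in at least four cases in five: the margin to keep. Here: 61.7 kcal/mol with the median correction, 62.3 kcal/mol by the calculation: 0.6 kcal/mol apart, inside the margin.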